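Which groups sit on the reacting atoms of `C[C@@:1]1(c2cccnc2)[CH2:8][C:5](=O)[O:2]1>>C[C:1](c1cccnc1)=[CH2:8].O=[C:5]=[O:2]`? C1 carries a methyl group and a pyridine ring, and that ring is joined through a carbon separated from the ring nitrogen by one further carbon. C1 is also bonded to C8 and O2, so it bears no hydrogen and has four different neighbours, and the drawing fixes its configuration. C8 is a methylene group with two hydrogens. C5 is a carbonyl carbon whose doubly bonded oxygen carries no label. O2 links C1 to C5.

What is the reactant as a whole? In `C[C@@:1]1(c2cccnc2)[CH2:8][C:5](=O)[O:2]1` the atoms C1, C8, C5 and O2 close a four-membered ring, and the methyl group and the six-membered pyridine ring stand outside it, both on C1.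

As drawn, from left to right, this step is a loss of carbon dioxide from a beta-lactone ([2+2] cycloreversion to an alkene).

Which bonds break? Two do, and they lie opposite each other in the drawn ring: C8-C5 and C1-O2. C1 and C5 share no bond, and neither do C8 and O2, so the ring opens into two separate molecules, one holding C1 and C8, the other holding C5 and O2.

What becomes of the two bonds that remain? C8-C1 rises to a double bond. O2-C5 rises to a double bond as well, and C5 then holds two doubly bonded oxygens, the labelled O2 and the unlabelled oxygen of the carbonyl group.

What does each product carry? In `C[C:1](c1cccnc1)=[CH2:8]` the methyl group and the pyridine ring are still on C1, and C8 is a methylene end with its two hydrogens. C1 now has three neighbours, and its stereocentre is gone. The pyridine ring passes through the step with its atoms and bonds as drawn. The other product, `O=[C:5]=[O:2]`, is carbon dioxide, built from C5 and its two oxygens.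

Counted from the minimum at the reactant end of the path, the energies are electronic, at B3LYP-D3(BJ)/def2-SVP in the gas phase; how far a bond has come is measured by the share made of its change in Wiberg bond order from end to end of the path. The step has a barrier of 31.3 kcal/mol and a reaction energy of -14.2 kcal/mol. At the saddle point C8-C5 measures 1.70 Å (bond order 0.66) and C1-O2 measures 2.27 Å (bond order 0.14). 57%: so far, on the mean, the two breaking bonds have come at the saddle point; over 142 steps of the class, computed alike, the median is 59%, and the middle eight tenths run from 57% to 60%: this step lies at the lower edge of that span. Of these steps the half with a reaction energy of -14.7 kcal/mol or under has its saddle points at a median of 59%, the other half at 59%: in this class the two halves do not part clearly; this step is of the less downhill half. Three classes computed alike, in the order of their median reaction energies, each with that median and with the median of how far the bonds have come at its saddle points: a 1,3-dipolar cycloaddition of a nitrile sulfide to an alkyne, 205 steps: -75.4 kcal/mol, 18%; this step's class, 142 steps: -14.7 kcal/mol, 59%; a Cope rearrangement, 509 steps: -2.0 kcal/mol, 49%. Of every 100 steps of this step's class 0 have the bond in C8-C5's place further along at the saddle point, 98 the one in C1-O2's place, and in 2 the two are level or no call can be made; in this step C1-O2 is the further along.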